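`CC(C)[C:6]#[N+:7][O-:8].C[C:1](F)=[CH2:9]`

Notes to self on this nitrile oxide pair. Both reactions start from the same dipole, `CC(C)[C:6]#[N+:7][O-:8]`, with an isopropyl group on its carbon C6 and the oxygen O8 at its other end. The alkene has a methylene end, C9, and a substituted end, C1. C1 carries a methyl group and the group that varies: fluorine in `[CH2:9]=[C:1](C)F`, a nitro group in `[CH2:9]=[C:1](C)[N+](=O)[O-]`. The change sits directly on C1, an atom that gains a bond. Two bonds form, C6-C1 and O8-C9, while C1-C9 drops to a single bond and C6-N7 drops to a double bond. A ring of five atoms closes in the product, `CC(C)C1=NOC[C@]1(C)F` for the fluoro case.

The forecaster reasoned that the nitro group would pull the alkene's empty orbital down and concentrate it on C9. It reasoned that the oxygen end of the dipole would then meet C9 in just the orientation this closure uses. Fluorine was expected to be a much weaker activator, and its lone pairs should push density back into the double bond. The forecaster expected the nitro member to have the clearly lower barrier, and it expected a gap typical of going from a weakly activated alkene to a strongly electron-poor one.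

Barriers are counted from the separated molecules; unless something else is named they are given in electronic energy, in the gas phase, at ωB97M-V/def2-TZVP//B3LYP-D3(BJ)/def2-SVP. The blind forecast that the nitro member would have the lower barrier holds: the barrier in electronic energy above the separated molecules at ωB97M-V/def2-TZVP//B3LYP-D3(BJ)/def2-SVP in the gas phase for the fluoro member, 19.1 kcal/mol, is higher than that for the nitro member, 10.4 kcal/mol. On the size of the gap, the blind forecast of 5.0 kcal/mol for the gap by which the nitro member would lie below the other, both barriers taken in electronic energy above the separated molecules at ωB97M-V/def2-TZVP//B3LYP-D3(BJ)/def2-SVP in the gas phase, came out 3.7 kcal/mol too small. Going from the fluoro member to the nitro member, the barrier in electronic energy above the separated molecules at ωB97M-V/def2-TZVP//B3LYP-D3(BJ)/def2-SVP in the gas phase of the nitro member lies 8.7 kcal/mol below that of the fluoro member.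

Now the two transition states, bond by bond. The bond orders are of Wiberg's kind, in the IAO basis, at B3LYP-D3(BJ)/def2-SVP. The varied group stands on C1. The next bond to ask about is C6-C1, the one that reaches that atom. C6-C1 at the transition state of the nitro member, 2.24 Å, is longer than that bond at the transition state of the fluoro member, 2.16 Å. The other new bond is O8-C9, at the methylene end. O8-C9 at the transition state of the nitro member, 2.10 Å, is shorter than that bond at the transition state of the fluoro member, 2.27 Å. For the two forming bonds as a pair, the two members are about the same in the mean share of their change in bond order that the two forming bonds have made and the synchronicity, all at the transition state. As for the place on the path, the transition state is early in both members. At the product end of the step, the reaction energy in electronic energy between the separate, relaxed molecules of the two sides at ωB97M-V/def2-TZVP//B3LYP-D3(BJ)/def2-SVP in the gas phase for the fluoro member, -45.4 kcal/mol, and that for the nitro member, -45.6 kcal/mol, are about the same.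

Which distance at the transition state goes along with the barrier in this pair?

In this pair the lower barrier in electronic energy above the separated molecules at ωB97M-V/def2-TZVP//B3LYP-D3(BJ)/def2-SVP in the gas phase goes with the shorter O8-C9 distance at the transition state.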